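How high is the barrier for this step? I begin with the drawing. `Cc1nc2c(ncn2-c2cccc(N(C)C)c2)[c:4]([Br:1])n1.[Cu:3]<-1([N:2]2CCCC2=O)<-[n]2c(cc(cc2)C(C)(C)C)-c2cc(C(C)(C)C)cc[n]21>>[Cu:3]<-1([N:2]2C(=O)CCC2)(<-[n]2ccc(cc2-c2cc(C(C)(C)C)cc[n]12)C(C)(C)C)([c:4]1c2c(nc(C)n1)n(-c1cc(ccc1)N(C)C)cn2)[Br:1]`

The origin of both energies and geometries is a neural network potential named OrbMol v2. I read the left side now. I see a purine and a copper complex. The purine is a six-membered ring fused to a five-membered ring. A methyl group sits on one ring carbon, and a dimethylaminophenyl group sits on a ring nitrogen of the five-membered ring. Its carbon C4 carries Br1, and that is the part of the purine I care about. Now I turn to the metal. The ligands on Cu3 at the start include di-tert-butylbipyridine and a deprotonated pyrrolidinone. An arrow in the drawing is a bond whose two electrons come from the ligand.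

I move across the step. After it I find a single molecule. Cu3 holds C4, Br1, N2 and both pyridine nitrogens. The purine rings, the phenyl ring and the pyrrolidinone ring stay intact. By the drawing, Cu3-C4 and Cu3-Br1 form while C4-Br1 breaks. The step is the cleavage of an aryl-halogen bond at a neutral copper complex, an oxidative addition.

The drawing gives me connections alone, and I still have questions. Do the partners already sit together at the start? At the start the two drawn molecules form a single complex. At the start the aryl halide lies beside the complex and is not bound to Cu3, so the barrier holds its whole approach. Which spin state do I give the copper? All three points were computed as singlets.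

Now I follow the shape. How far does Br1 travel from C4? At the start C4-Br1 is 1.89 Å, at the saddle point 2.22 Å, at the end 2.89 Å. Does Cu3 hold C4 and Br1 together at the saddle point? Cu3-C4 goes from 2.01 Å at the saddle to 1.87 Å at the end. Cu3-Br1 is 2.41 Å in the transition structure and 2.32 Å at the end. At the transition state the angle C4-Cu3-Br1 is 60°, at the end 86°. What happens to the pyrrolidinone nitrogen N2 on Cu3? Cu3-N2 runs from 1.95 Å in the transition state to 1.90 Å at the end. The angle N2-Cu3-C4 passes from 91° at the saddle point to 82° at the end.

I come back to my opening question. OrbMol v2 was fitted to ωB97M-V/def2-TZVPD; a small network trained at this level on like steps corrected its electronic energies. Zero-point energy is left out of the electronic energies. The measure is gas-phase electronic energy, from the first minimum. The step has a barrier of 34.2 kcal/mol. Just one starting arrangement and conformer of the partners was followed. The second minimum sits 27.3 kcal/mol above the first. I also note 6.9 kcal/mol for the reverse step. Only this step of the cycle was computed. Copper holds one nitrogen of the chelating ligand only loosely at the end of this step.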